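What is the barrier of this step, when one saddle point can be quoted as several different numbers?

Let us start with the drawing: `CO[c:5]1[cH:1][cH:3]o[cH:8]1.Brc1ccc(C[CH:4]=[O:7])cc1>>CO[C:5]1=[CH:1][C@H:3]2O[C@@H:8]1[O:7][C@H:4]2Cc1ccc(Br)cc1`. The methoxy group sits on C5 of the furan ring, and C5 has C1 and C8 as neighbours. C3 and C8 are the two carbons bonded to the ring oxygen. In the other molecule, C4 is the aldehyde carbon, double-bonded to O7, and it carries the bromophenylmethyl group. C3-C4 forms and C8-O7 forms, while C4-O7 drops to a single bond and C1-C5 rises to a double bond.

The step drawn here, read from left to right, is a hetero-Diels-Alder reaction of a diene with a heterodienophile.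

The forecaster reasoned that the methoxy group would push electron density mainly onto C8. It judged that this polarization would work against the pairing of C8 with O7 and of C3 with C4. The forecaster expected little help from charge matching. It also expected a tight transition state, since the diene would have to pucker and give up the stabilization of the furan ring. The barrier should then stand above that of a typical activated case.

For the overall energy, the forecaster reasoned that turning two pi bonds into two sigma bonds should bring a gain. It expected the losses of the furan stabilization and of the carbonyl pi bond to nearly cancel that gain. The forecaster concluded that the product would lie below the separated molecules.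

Now we can put numbers on the climb. The setting, unless another is named: electronic energy, ωB97M-V/def2-TZVP//B3LYP-D3(BJ)/def2-SVP, the gas phase, with a barrier measured from the separated molecules. The calculation finds a 22.6 kcal/mol barrier in electronic energy above the separated molecules at ωB97M-V/def2-TZVP//B3LYP-D3(BJ)/def2-SVP in the gas phase.

The blind forecast of 29.0 kcal/mol for the barrier in electronic energy above the separated molecules at ωB97M-V/def2-TZVP//B3LYP-D3(BJ)/def2-SVP in the gas phase lies 6.4 kcal/mol over the calculated value.

The next kind of energy brings a 24.6 kcal/mol barrier in electronic energy with zero-point energy above the separated molecules at ωB97M-V/def2-TZVP//B3LYP-D3(BJ)/def2-SVP in the gas phase. Enthalpy stands at a 23.8 kcal/mol barrier in enthalpy above the separated molecules at ωB97M-V/def2-TZVP//B3LYP-D3(BJ)/def2-SVP in the gas phase.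

The free energy of activation is the Gibbs energy of the saddle point minus that of the separated molecules, each taken at a chosen standard state.

The first such value is a 38.7 kcal/mol barrier in free energy (harmonic, 1 atm) above the separated molecules at ωB97M-V/def2-TZVP//B3LYP-D3(BJ)/def2-SVP in the gas phase. Another treatment of the low modes gives a 39.6 kcal/mol barrier in free energy (low modes after Grimme, 1 atm) above the separated molecules at ωB97M-V/def2-TZVP//B3LYP-D3(BJ)/def2-SVP in the gas phase. With the other standard state, the same saddle point shows a 36.8 kcal/mol barrier in free energy (harmonic, 1 M) above the separated molecules at ωB97M-V/def2-TZVP//B3LYP-D3(BJ)/def2-SVP in the gas phase. The final variant is a 37.7 kcal/mol barrier in free energy (low modes after Grimme, 1 M) above the separated molecules at ωB97M-V/def2-TZVP//B3LYP-D3(BJ)/def2-SVP in the gas phase.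

That leaves the place where the step leads. The path ends with a reaction energy of 6.1 kcal/mol in electronic energy between the minima at the two ends of the path at ωB97M-V/def2-TZVP//B3LYP-D3(BJ)/def2-SVP in the gas phase. The geometry method has a reaction energy of 11.8 kcal/mol in electronic energy between the minima at the two ends of the path at B3LYP-D3(BJ)/def2-SVP in the gas phase. The two sides show a reaction energy of -5.6 kcal/mol in electronic energy between the separate, relaxed molecules of the two sides at ωB97M-V/def2-TZVP//B3LYP-D3(BJ)/def2-SVP in the gas phase.

The blind forecast of -3.0 kcal/mol for the reaction energy in electronic energy between the separate, relaxed molecules of the two sides at ωB97M-V/def2-TZVP//B3LYP-D3(BJ)/def2-SVP in the gas phase lies 2.6 kcal/mol over the calculated value.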